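`NC1=C[CH:4]=[N:5]C1O`

Three atoms, C4, N5 and H4, make up the ring in which the bonds change, and this three-membered ring exists only at the transition state. The reactant is `NC1=CC=NC1O`, with labels `NC1=C[CH:4]=[N:5]C1O`. It is a five-membered heterocycle. One ring carbon carries an amino group and is doubly bonded to the neighbouring ring carbon. That carbon is joined to C4. C4 holds the hydrogen H4 and is drawn with a double bond to N5. N5 in turn is joined to the ring carbon that bears the hydroxyl group, and this carbon closes the cycle at the amino-substituted carbon. The product is `NC1=C[C-]=[NH+]C1O`, with labels `NC1=C[C-:4]=[NH+:5]C1O`. Here the former H4 stands on N5, which is drawn with a positive formal charge, and C4 is drawn with a negative formal charge and no hydrogen. The whole event is a shift of one hydrogen between two directly bonded ring atoms: C4-H4 breaks, and N5-H4 forms. The rest of the skeleton is drawn the same on both sides.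

Three questions are open. How high is the energy where H4 still stands near C4? Where on the path does the transition state lie? And what do the two bonds to H4 look like near the product end?

Two conventions come in before any number. For the bonds, the bond orders are of Wiberg's kind, in the IAO basis. For the energies, barriers are counted from the minimum at the reactant end of the path; unless something else is named they are given in electronic energy, in the gas phase, at B3LYP-D3(BJ)/def2-SVP.

The walk along the path begins near the reactant end, where the thing to look at is the distance of H4 from each of its two partners. 6% into the stretch of the path in which the bonds change, the electronic energy at B3LYP-D3(BJ)/def2-SVP in the gas phase stands at 52.5 kcal/mol above the minimum at the reactant end of the path; N5-H4 is 1.56 Å long (bond order 0.06), C4-H4 is 1.15 Å long (0.86).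

What to look at next is the top of the path and its place in the stretch. According to the calculation, the transition state comes at 49% of the stretch of the path in which the bonds change. On the same question, judged by how far the bond changes have come, the transition state is central. As for the form of the profile, the path has a single stage.

The height of that top is the barrier of the hydrogen shift. The path's own level yields a barrier of 76.2 kcal/mol in electronic energy above the minimum at the reactant end of the path at B3LYP-D3(BJ)/def2-SVP in the gas phase. A single-point energy on the same geometries gives a barrier of 74.9 kcal/mol in electronic energy above the minimum at the reactant end of the path at ωB97M-V/def2-TZVP//B3LYP-D3(BJ)/def2-SVP in the gas phase.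

Beyond the top, attention goes again to H4 and its two partners, now close to the product end of the stretch. 88% into the stretch of the path in which the bonds change, the electronic energy at B3LYP-D3(BJ)/def2-SVP in the gas phase stands at 59.7 kcal/mol above the minimum at the reactant end of the path; N5-H4 is 1.05 Å long (bond order 0.80), C4-H4 is 1.59 Å long (0.08).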